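`C[C:7](/[N:9]=[CH:8]/N)=[CH:1]/O`

Four atoms carry the whole change at the saddle point of this step: C1, C7, N9 and C8 form the ring in which the bonds are redistributed. The starting material `C[C:7](/[N:9]=[CH:8]/N)=[CH:1]/O` is an open chain. C1 bears a hydroxyl group and is drawn with a double bond to C7; C7 bears a methyl group and is singly bonded to N9; N9 is drawn with a double bond to C8, and C8 bears an amino group. In the product `C[C:7]1=[N:9][CH:8](N)[CH:1]1O` the two ends of this chain are joined. C1-C8 forms, and so a ring closes. C7-C1 drops to a single bond. C7-N9 rises to a double bond. C8-N9 drops to a single bond. The hydroxyl, methyl and amino groups stay on the atoms that held them in the open chain.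

The saddle point and the minima on both sides of it were optimised at B3LYP-D3(BJ)/def2-SVP in the gas phase. Every other level discussed below is a single point on those geometries. Two questions are then open for this case. How high is the climb from the open chain to the saddle point? By how much does that number move when the energy is taken at another level?

A convention is needed for what comes next: barriers are counted from the minimum at the reactant end of the path; unless something else is named they are given in electronic energy, in the gas phase, at B3LYP-D3(BJ)/def2-SVP. For the climb itself the calculation gives a 44.9 kcal/mol barrier in electronic energy above the minimum at the reactant end of the path at B3LYP-D3(BJ)/def2-SVP in the gas phase. The same treatment with the dispersion term left out gives a 45.3 kcal/mol barrier in electronic energy above the minimum at the reactant end of the path at B3LYP/def2-SVP//B3LYP-D3(BJ)/def2-SVP in the gas phase. Going on to the next name in the series, the calculation gives a 45.7 kcal/mol barrier in electronic energy above the minimum at the reactant end of the path at M06-2X/def2-TZVP//B3LYP-D3(BJ)/def2-SVP in the gas phase. The remaining evaluation yields a 44.1 kcal/mol barrier in electronic energy above the minimum at the reactant end of the path at ωB97M-V/def2-TZVP//B3LYP-D3(BJ)/def2-SVP in the gas phase.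

The reaction energies form a separate matter, and they run through the same four names. At the geometry's own level the calculation gives a reaction energy in electronic energy between the minima at the two ends of the path at B3LYP-D3(BJ)/def2-SVP in the gas phase that comes to 15.6 kcal/mol. Next comes a reaction energy in electronic energy between the minima at the two ends of the path at B3LYP/def2-SVP//B3LYP-D3(BJ)/def2-SVP in the gas phase that comes to 15.7 kcal/mol. The third evaluation yields a reaction energy in electronic energy between the minima at the two ends of the path at M06-2X/def2-TZVP//B3LYP-D3(BJ)/def2-SVP in the gas phase that comes to 13.1 kcal/mol. The fourth gives a reaction energy in electronic energy between the minima at the two ends of the path at ωB97M-V/def2-TZVP//B3LYP-D3(BJ)/def2-SVP in the gas phase that comes to 10.4 kcal/mol.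

What remains is the movement of the barrier against the level at which the geometries were found, taken in the order used above. According to the calculation, set against B3LYP-D3(BJ)/def2-SVP, B3LYP/def2-SVP//B3LYP-D3(BJ)/def2-SVP moves the barrier, counted from the minimum at the reactant end of the path, by 0.4 kcal/mol, which counts as about the same, both in electronic energy in the gas phase. For the second comparison, set against B3LYP-D3(BJ)/def2-SVP, M06-2X/def2-TZVP//B3LYP-D3(BJ)/def2-SVP moves the barrier, counted from the minimum at the reactant end of the path, by 0.8 kcal/mol, which counts as about the same, both in electronic energy in the gas phase. For the third, set against B3LYP-D3(BJ)/def2-SVP, ωB97M-V/def2-TZVP//B3LYP-D3(BJ)/def2-SVP moves the barrier, counted from the minimum at the reactant end of the path, by 0.7 kcal/mol, which counts as about the same, both in electronic energy in the gas phase.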